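`O=C1CC[N+:9](=[CH2:2])[N-:3]1.C1CC1[CH:1]=[CH2:6]>>O=C1CC[N:9]2[CH2:2][CH2:6][C@H:1](C3CC3)[N:3]12`

`O=C1CC[N+:9](=[CH2:2])[N-:3]1.C[CH:1]=[CH2:6]>>C[C@@H:1]1[N:3]2C(=O)CC[N:9]2[CH2:2][CH2:6]1`

The pair shown is made of two reactions of a single class: each time, from left to right as drawn, a 1,3-dipolar cycloaddition of an azomethine imine to an alkene.

The two drawings differ in one group: the cyclopropyl member has a cyclopropyl group on C1, and the methyl member has a methyl group there. The left-hand side of each member holds two molecules, an azomethine imine and an alkene. The azomethine imine is a five-membered ring with a carbonyl group and two adjacent nitrogen atoms. In this molecule, N9 carries the positive formal charge and a double bond to the methylene carbon C2, while N3 carries the negative formal charge. The alkene has its double bond between C1 and the terminal carbon C6. The right-hand side of each member holds one neutral molecule, in which two five-membered rings share a nitrogen-nitrogen bond. This molecule has two bonds that the left-hand side lacks, C2-C6 and N3-C1, and both formal charges are gone. C2-N9 drops to a single bond, and C6-C1 drops to a single bond. The changed group sits directly on C1, an atom whose bonds change. On the left-hand side C1 is an alkene carbon; on the right-hand side it is a ring carbon bonded to N3 and C6.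

The four reaction energies are electronic energies, computed for the gas phase; a reaction energy is, for both members, the difference between the separate, relaxed molecules of the two sides, left-hand side subtracted from right-hand side; the structures of reactants and products were optimised once, at B3LYP-D3(BJ)/def2-SVP, and both levels use them; which member has the lower, that is the more negative, reaction energy is said only for differences above 1.0 kcal/mol.

At B3LYP/def2-SVP the reaction energy of the cyclopropyl member is -36.6 kcal/mol and that of the methyl member -37.9 kcal/mol: the methyl member is lower in reaction energy by 1.3 kcal/mol.

The cyclopropyl member's reaction energy at B3LYP-D3(BJ)/def2-SVP amounts to -44.1 kcal/mol, the methyl member's to -44.6 kcal/mol: too close to call, the difference being 0.5 kcal/mol.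

Subtracting the cyclopropyl member's reaction energy from the methyl member's gives the energy of a formal exchange: the methyl member's reaction forwards, the cyclopropyl member's backwards.

The step from B3LYP/def2-SVP to B3LYP-D3(BJ)/def2-SVP changes the reaction energy of the cyclopropyl member by -7.5 kcal/mol and that of the methyl member by -6.7 kcal/mol; the difference reads -1.3 kcal/mol at B3LYP/def2-SVP and -0.5 kcal/mol at B3LYP-D3(BJ)/def2-SVP and so changes by 0.8 kcal/mol.

In this class, where 288 pairs of 303 reactions are counted, a pair's difference changes by a median of 0.7 kcal/mol, against 8.4 kcal/mol for a reaction energy alone, both as sizes; in eight pairs out of ten the change is 1.4 kcal/mol or less; a lower member can be named at B3LYP/def2-SVP in 199 pairs: at B3LYP-D3(BJ)/def2-SVP the same member is lower in 174, the other in 2, and the call is too close in 23; the pairs counted for the class include this pair.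

In the case of one more pair from this class, estimate the difference at B3LYP-D3(BJ)/def2-SVP by the one at B3LYP/def2-SVP; eight times out of ten the two lie within 1.4 kcal/mol; the ranking is kept in 174 of 199 ranked pairs; one reaction energy alone shifts by 8.4 kcal/mol in the median, at least double the 0.7 kcal/mol of a difference; the accuracy of either level is not what these counts test.

This pair: a change of 0.8 kcal/mol in the difference, within the 1.4 kcal/mol that covers eight pairs in ten; the methyl member lies lower at B3LYP/def2-SVP, while at B3LYP-D3(BJ)/def2-SVP no lower member can be named.

How often such an estimate holds was counted on some computed cases of the class; for further cases it may hold less often.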